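`C[n:4]1[n:8][n:7][c:6](-c2ccccc2[N+](=O)[O-])[n:9]1`

A methyl group sits on N4 and a phenyl ring on C6 in the reaction as drawn, `C[n:4]1[n:8][n:7][c:6](-c2ccccc2[N+](=O)[O-])[n:9]1>>C[N-:4][N+:9]#[C:6]c1ccccc1[N+](=O)[O-].[N:8]#[N:7]`. As drawn, from left to right, this step is a loss of dinitrogen from a 2,5-disubstituted tetrazole to a nitrile imine. The reactant has one five-membered ring of four nitrogen atoms and one carbon atom, linked in the sequence N4, N8, N7, C6, N9 and back to N4. C6 is the one ring carbon. Its neighbours in the ring are N7 and N9, and its third neighbour is a carbon of the phenyl ring, which carries a nitro group on the adjacent ring carbon. N4 has N8 and N9 as its neighbours in the ring, and it is the one ring nitrogen that bears a substituent, the methyl group. N7, N8 and N9 carry no group. N9 lies between the two substituted ring atoms, bonded to both N4 and C6, while N8 and N7 form the other path between those two atoms. Two bonds break, C6-N7 and N4-N8, and these are the two bonds that tie the N8-N7 unit to the rest of the ring. N8 and N7 now make up a separate molecule of dinitrogen, with N8-N7 drawn as a triple bond. In the open-chain product, C6-N9 is drawn as a triple bond, and C6 bears the phenyl ring. N9 has a formal positive charge and is bonded to N4, which bears the methyl group and a formal negative charge. The nitro group is drawn alike on both sides. On geometries from B3LYP-D3(BJ)/def2-SVP throughout: electronic energies in the gas phase, with barriers from the reactant at its lowest located minimum. This step's barrier reads 42.7 kcal/mol at B3LYP-D3(BJ)/def2-SVP and 39.8 kcal/mol at B3LYP-D3(BJ)/def2-TZVP, a move by -2.9 kcal/mol. That move has a median of -3.5 kcal/mol in its class (171 steps computed alike) and runs from -3.8 kcal/mol to -3.1 kcal/mol in eight of ten: this step lies over the upper end of that span. The barrier at B3LYP-D3(BJ)/def2-SVP with the class's median added came within 0.4 kcal/mol of the barrier at B3LYP-D3(BJ)/def2-TZVP in eight of ten or more of these steps: allow for as much on a next step of the class. For this step the sum is 39.2 kcal/mol and the barrier at B3LYP-D3(BJ)/def2-TZVP 39.8 kcal/mol: 0.6 kcal/mol apart, outside the allowance; taken as it is, the barrier at B3LYP-D3(BJ)/def2-SVP misses that at B3LYP-D3(BJ)/def2-TZVP by 2.9 kcal/mol; this step is itself among the 171 steps counted.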